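Student: How high is the barrier when this epoxide-bearing oxime opens into a five-membered ring, and which of the two changing bonds is further along at the saddle point?

The problem as it is set is this. Take the step `C/[C:1]([CH:7]1O[CH2:9]1)=[N:5]\O>>C[C:1]1=[CH:7]O[CH2:9][N:5]1O`. Wanted are the barrier and a statement of which of the two bonds, C9-C7 or C9-N5, has come further at the transition state. For the convention, the level is B3LYP-D3/TZVP in the gas phase and the energies are given in electronic energy, unless something else is named; a barrier is counted from the reactant as the data set optimised it on its own. The energies are the RGD1 data set's own, at B3LYP-D3/TZVP; the set assigned the saddle point to this reaction with a trained classifier and reports no path followed from it at a DFT level; bond orders and charges are ours, at B3LYP-D3(BJ)/def2-SVP on the data set's geometries. The data set lists this step in the opposite direction: the side told here as the reactant is the one that it lists as the product, and the barrier told here is counted from the data set's own energies of the saddle point and of that side.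

Let us read the structures. In the reactant `C/[C:1](=[N:5]\O)[CH:7]1[CH2:9]O1`, C1 carries a methyl group, a double bond to N5 and a single bond to C7. N5 bears a hydroxyl group. C7 and C9 share a three-membered ring with one oxygen. In the product `C[C:1]1=[CH:7]O[CH2:9][N:5]1O`, that oxygen is bonded to both C7 and C9 as it was, and the ring now has five members. Between the two pictures C9-C7 breaks and C9-N5 forms. N5-C1 drops to a single bond, and C1-C7 rises to a double bond. The reacting atoms C9, C7, C1 and N5 make a ring of four atoms at the transition state.

What could one say about the height without a computer? The forecaster reasoned that opening the small ring should help the step. It thought that C9 would have to bridge C7 and N5 while the double bond shifts underneath. The forecaster judged that such a bridged arrangement would have poor overlap, and it thought that C9 would take on positive character. It expected the neighbouring oxygen to steady that carbon only in part. The forecaster concluded that the barrier should be high, and it expected the ring opening and the oxygen to temper it.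

For this case the calculation gives a barrier of 53.2 kcal/mol in electronic energy at B3LYP-D3/TZVP in the gas phase (above the reactant as the data set optimised it on its own). On the height: the blind forecast of 38.0 kcal/mol for the barrier in electronic energy at B3LYP-D3/TZVP in the gas phase (above the reactant as the data set optimised it on its own) came out 15.2 kcal/mol too low.

The other two energies complete the profile. The calculation gives a reaction energy in electronic energy at B3LYP-D3/TZVP in the gas phase (between the molecules of the two sides, each as the data set optimised it on its own) that comes to -5.2 kcal/mol. For the way back it gives a reverse barrier in electronic energy at B3LYP-D3/TZVP in the gas phase (above the product as the data set optimised it on its own) that comes to 58.3 kcal/mol.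

Now the geometry at the saddle point. The forecaster expected both partial bonds to be long. It reasoned that the ring bond would merely be stretched, while the nitrogen would have to come in from a distance. The forecaster concluded that the breaking bond should be the shorter of the two.

The saddle point shows lengths of 1.98 Å for C9-C7 and 2.46 Å for C9-N5 at the transition state. On the breaking bond: the forecast of 2.05 Å for C9-C7 came out 0.07 Å too long, which counts as a hit. On the forming bond: the forecast of 2.15 Å for C9-N5 came out 0.31 Å too short.

Lengths of two different kinds of bond are awkward to set against each other, and bond orders serve for that. A word on what they mean: bond orders are Wiberg bond orders in the IAO basis and charges are IAO charges, at B3LYP-D3(BJ)/def2-SVP on the data set's geometries. The calculation finds a bond order of 0.53 for C9-C7 at the transition state and a bond order of 0.22 for C9-N5. Taken as shares of each bond's own change, C9-C7 stands at 47% of its change in bond order, and C9-N5 stands at 21% of its change in bond order. On the two bonds side by side: at the transition state, C9-N5 is less advanced than C9-C7. The two bonds of the backbone show a bond order of 1.62 for N5-C1 at the transition state and a bond order of 1.23 for C1-C7. On the position of the saddle point: on average the two forming and breaking bonds stand at 34% of their change in bond order, and this is an early transition state.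

How much charge sits on the bridging carbon? The calculation finds C9 with a charge of -0.05 e at the transition state, beside N5 with a charge of -0.16 e and C7 with a charge of -0.04 e.

In short: a barrier of 53.2 kcal/mol in electronic energy at B3LYP-D3/TZVP in the gas phase (above the reactant as the data set optimised it on its own); C9-C7 further along than C9-N5 at the transition state.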